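Notes to self on a hydrogen shift in a small bicycle. The reactant is `C1OC[C@H]2N[C@@H]12`, with labels `C1OC[C@@H:1]2[C@H]1[NH:6]2`. As drawn, a five-membered ring with one oxygen is joined along one edge to a three-membered ring that holds the nitrogen N6. C1 is one of the two carbons on that joined edge, it carries H1, and it is bonded directly to N6. The product is `C1OC[C@@H]2[NH2+][C-]12`, with labels `C1OC[C-:1]2[C@H]1[NH2+:6]2`. The skeleton is the same in both drawings. What differs is where H1 sits: in the product it is on N6, which now bears two hydrogens and a formal positive charge, and C1 is left with a formal negative charge.

Reading the bonds off the two drawings: C1-H1 breaks and N6-H1 forms. C1 and N6 are neighbours, so the hydrogen moves from one atom to the next one, and the reacting atoms C1, H1 and N6 form a ring of three atoms at the transition state.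

How high is the barrier for such a shift, and what can be said before the case itself is computed? For that I need a reference set.

The class is defined by the bonds that form and break (N6-H1 forms, and C1-H1 breaks), by one reactant molecule and by the data set of Grambow, Pattanaik and Green, computed anew at B3LYP-D3(BJ)/def2-SVP; nothing else is shared by rule. The numbers of the class are counted over 52 of the reactions of this class from the data set of Grambow, Pattanaik and Green that we have computed anew, drawn by lot, each with a path of our own that joins its two ends.

A note on conventions before the energies: what follows is electronic energy at ωB97M-V/def2-TZVP on geometries from B3LYP-D3(BJ)/def2-SVP in the gas phase wherever nothing else is named, with each barrier counted from the minimum at the reactant end of the path.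

How close does the card come for its own members? The test over them gives a mean absolute error of 8.9 kcal/mol for the card's own estimate of the barrier in electronic energy (the median of the other members), each member left out in turn. In the same test, for 10% of the members the left-out estimate lies within two kcal/mol of the calculated barrier. That is the yardstick to keep in mind when using the card.

Where does the set sit? The anchor is a median barrier of the class of 75.6 kcal/mol in electronic energy above the minimum at the reactant end of the path. Toward the upper end stands a 90th-percentile barrier of the class of 88.3 kcal/mol.

Now to the reaction at hand: the class card's estimate of 75.8 kcal/mol for the barrier in electronic energy above the minimum at the reactant end of the path at ωB97M-V/def2-TZVP//B3LYP-D3(BJ)/def2-SVP in the gas phase, made without this reaction, came out 13.3 kcal/mol too high.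

What does the case's own path give? At the saddle point the calculation finds a barrier of 62.5 kcal/mol in electronic energy above the minimum at the reactant end of the path at ωB97M-V/def2-TZVP//B3LYP-D3(BJ)/def2-SVP in the gas phase. The charge-separated product end comes with a reaction energy of 45.9 kcal/mol in electronic energy between the minima at the two ends of the path at ωB97M-V/def2-TZVP//B3LYP-D3(BJ)/def2-SVP in the gas phase. As for the place of the saddle point along the path, the transition state is central.

Last, the lengths of the two bonds that change. Where do they lie in the reference set? For the bond to nitrogen the card has a 10th-percentile N6-H1 length of 1.12 Å at the transition states of the class. For the bond to carbon it has a 10th-percentile C1-H1 length of 1.35 Å and a 90th-percentile C1-H1 length of 1.57 Å.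

What did the card say for this hydrogen shift? For the bond to nitrogen, the class card's estimate of 1.18 Å for N6-H1 at the transition state, made without this reaction, came out 0.03 Å too short. For the bond to carbon, the class card's estimate of 1.39 Å for C1-H1 at the transition state, made without this reaction, came out 0.05 Å too long. The optimised saddle point of this reaction itself has N6-H1 at 1.21 Å and C1-H1 at 1.34 Å at the transition state.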